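How high is the barrier for this step, and how far along is its transition state?

Let us start where the forecaster started. It could see the structures, the bonds that change, the level of theory, the medium and what was asked, and it could see no number from the calculation. Here is the step as drawn: `O=C[C:5]#[N+:3][S-:7].O=C(c1ccco1)[CH:4]=[CH2:9]>>O=C[C:5]1=[N:3][S:7][C@@H:4](C(=O)c2ccco2)[CH2:9]1`. As drawn, from left to right, this step is a 1,3-dipolar cycloaddition of a nitrile sulfide to an alkene. Partner A is `O=C[C:5]#[N+:3][S-:7]`, which bears N3, C5 and S7, and partner B is `[CH2:9]=[CH:4]C(=O)c1ccco1`, which bears C4 and C9.

Read the structures with me before any energy comes in. In partner A, C5 carries the formyl group and is triple-bonded to N3, which carries S7. In partner B, C4 carries the ketone with its furan ring and is double-bonded to the methylene end, C9. Bonds C5-C9 and S7-C4 form, C5-N3 drops to a double bond, and C9-C4 drops to a single bond. The product holds a five-membered ring.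

Now follow the reasoning from those drawings alone. The forecaster reasoned that the formyl group and the ketone would each withdraw electron density and that the orbital match would be less than ideal. It expected that mismatch to raise the barrier above that of an unsubstituted nitrile sulfide with a simple alkene. The high energy of the dipole and its polarizable sulfur end should work the other way. It reasoned that the ketone would make C9 the electrophilic end of the alkene, and it mistook C5 for the more nucleophilic end of the dipole, which in a nitrile sulfide is the sulfur. The forecaster expected a tight C5-C9 contact and a much longer S7-C4 contact at the saddle point. It also reasoned that the dipole would stay mildly bent and that the geometric change would come mainly past the saddle point. The forecaster pictured an early transition state for a strongly exothermic ring closure. The forecaster concluded with a figure for the barrier, a length for each forming bond and that early position.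

Now we can open the calculation. Energies are given in electronic energy at ωB97M-V/def2-TZVP//B3LYP-D3(BJ)/def2-SVP in the gas phase, unless something else is named, and a barrier is counted from the complex of the two partners. The saddle point carries a single imaginary frequency of 268i cm-1. How high does it stand? With the saddle point and the minima on both sides kept as optimised at B3LYP-D3(BJ)/def2-SVP, the barrier in electronic energy above the complex of the two partners in the gas phase comes to 6.0 kcal/mol at B3LYP-D3(BJ)/def2-SVP, 7.3 kcal/mol at B3LYP/6-31G(d), 9.5 kcal/mol at M06-2X/6-31G(d), 9.8 kcal/mol at M06-2X/def2-TZVP and 9.3 kcal/mol at ωB97M-V/def2-TZVP. The blind forecast of 14.0 kcal/mol for the barrier in electronic energy above the complex of the two partners at ωB97M-V/def2-TZVP//B3LYP-D3(BJ)/def2-SVP in the gas phase came out 4.7 kcal/mol too high. Past the saddle point comes a reaction energy of -52.1 kcal/mol in electronic energy between the minima at the two ends of the path at ωB97M-V/def2-TZVP//B3LYP-D3(BJ)/def2-SVP in the gas phase.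

Let us turn to the geometry, one contact at a time. For the carbon-carbon contact, the optimised structure has a C5-C9 distance of 2.26 Å at the transition state. The forecast of 2.22 Å for C5-C9 came out 0.04 Å too short, which counts as a hit. In the ring, the same pair stands at a C5-C9 distance of 1.51 Å at the product end of the path.

On the sulfur side, the saddle point shows an S7-C4 distance of 3.02 Å at the transition state. The forecast of 2.72 Å for S7-C4 came out 0.30 Å too short. The ring closes with an S7-C4 distance of 1.88 Å at the product end of the path.

That leaves the look of the transition state as a whole, and for it we need one definition: by bond order is meant the Wiberg bond order in the IAO basis, by charge the IAO charge, at B3LYP-D3(BJ)/def2-SVP. The forming bonds show C5-C9 with a bond order of 0.23 at the transition state and S7-C4 with a bond order of 0.13. The dipole and the alkene show C5-N3 with a bond order of 2.13 and C9-C4 with a bond order of 1.69. Expressed as progress, C5-C9 stands at 23% of its change in bond order, and S7-C4 stands at 14% of its change in bond order. The two forming bonds have made 18% of their change in bond order on average, with a synchronicity of 0.77 at the transition state. The motion across the saddle point adds one more view: C5-C9 makes up 86% of the stretching of the two forming bonds in the imaginary mode, and S7-C4 makes up 14% of the stretching of the two forming bonds in the imaginary mode. The blind forecast that the transition state would be early holds: the saddle point is early.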